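In the drawn reaction `[CH2:9]=[NH+:3][CH2-:2].C[C:7](C)=[CH:1]OC(F)(F)F>>C[C:7]1(C)[CH2:9][NH:3][CH2:2][C@@H:1]1OC(F)(F)F`, C1 bears one hydrogen and the trifluoromethoxy group, C7 bears two methyl groups, and N3 stands between the carbon ends C2 and C9, each with two hydrogens. N3 carries the positive formal charge and C2 the negative one. The step drawn here, read from left to right, is a 1,3-dipolar cycloaddition of an azomethine ylide to an alkene. Partner A is `[CH2:9]=[NH+:3][CH2-:2]`, which bears C2, N3 and C9, and partner B is `C[C:7](C)=[CH:1]OC(F)(F)F`, which bears C1 and C7. Only partner A is symmetric: C1 and C7 differ in their substituents, but C2 and C9 are equivalent and differ in formal charge only in the resonance form drawn. Two bonds must form, C2-C1 and C9-C7, and a five-membered ring of C1, C2, N3, C9 and C7 closes. C7-C1 drops to a single bond, and C9-N3 drops to a single bond.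

The forecaster mistook C2 for the nucleophilic end of partner A, whose two ends are in fact equivalent, and reasoned that C1 was the carbon a nucleophile would prefer. The forecaster expected the two methyl groups on C7 to hold C9 back. C2-C1 should therefore be further along than C9-C7 at the transition state. The forecaster judged partner A very reactive and the orbital match with partner B only moderate. The methyl groups on C7 should add a cost to the barrier as well.

How long are the forming bonds at the transition state? The optimised structure has 2.50 Å for C9-C7 and 2.43 Å for C2-C1 at the transition state. The forecast of 2.45 Å for C9-C7 proved 0.05 Å too short, which counts as a hit. For the bond at C1, the forecast of 2.15 Å for C2-C1 proved 0.28 Å too short.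

How far has each forming bond come? Charges are IAO charges and bond orders are Wiberg bond orders in the IAO basis, at B3LYP-D3(BJ)/def2-SVP. C9-C7 has made 25% of its change in bond order at the transition state, and C2-C1 has made 26% of its change in bond order. On the relative progress of the two bonds, the blind forecast that C2-C1 would be further along than C9-C7 at the transition state does not hold: at the transition state, C2-C1 and C9-C7 are about equally far along. Along the path C2-C1 and C9-C7 change together, and along the path the bonds change in one stage.

Where does the transition state lie between the two ends? This is an early transition state. The drawn double bonds still carry C7-C1 with a bond order of 1.60 at the transition state and C9-N3 with a bond order of 1.34.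

Which way does charge flow between the partners? Partner A has given up 0.15 e of charge at the transition state, and partner B has taken up 0.15 e of charge at the transition state.

For the energetics, energies are given in enthalpy at ωB97M-V/def2-TZVP//B3LYP-D3(BJ)/def2-SVP in the gas phase and a barrier is counted from the complex of the two partners, unless something else is named. What does it cost to bend each partner into shape? The electronic distortion energy of partner A at B3LYP-D3(BJ)/def2-SVP in the gas phase, 6.4 kcal/mol, is smaller than that of partner B, 7.9 kcal/mol. Set against this stands an electronic interaction energy of -13.8 kcal/mol between the two distorted partners at the transition state at B3LYP-D3(BJ)/def2-SVP in the gas phase.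

How high is the barrier? The calculation gives a barrier of 7.4 kcal/mol at ωB97M-V/def2-TZVP//B3LYP-D3(BJ)/def2-SVP in the gas phase, in enthalpy, above the complex of the two partners. The blind forecast of 11.0 kcal/mol for the barrier in enthalpy above the complex of the two partners at ωB97M-V/def2-TZVP//B3LYP-D3(BJ)/def2-SVP in the gas phase proved 3.6 kcal/mol too high.

The path ends at `C[C:7]1(C)[CH2:9][NH:3][CH2:2][C@@H:1]1OC(F)(F)F`, with C9-C7 at 1.58 Å at the product end of the path and C2-C1 at 1.53 Å. The step closes with a reaction energy of -64.6 kcal/mol at ωB97M-V/def2-TZVP//B3LYP-D3(BJ)/def2-SVP in the gas phase, in enthalpy, between the minima at the two ends of the path.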